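Let us read the board slowly, starting with what sits on each reacting atom. Partner A is `CC(=O)N[c:8]1nc[cH:9][n:4][n:6]1`, which bears N4, N6, C8 and C9, and partner B is `[CH:3]#[C:1]c1ccc(Cl)cc1`, which bears C1 and C3. Partner A has a ring of six atoms, three of them nitrogen. C8 carries the acetamido group and is bonded to N6 and to the remaining ring nitrogen. C9 carries a hydrogen and is bonded to N4, and N4 and N6 are bonded to each other. In partner B, C1 carries the para-chlorophenyl group, C3 carries a hydrogen, and a triple bond joins the two.

The step as drawn is `CC(=O)N[c:8]1nc[cH:9][n:4][n:6]1.Clc1ccc([C:1]#[CH:3])cc1>>CC(=O)N[c:8]1nc[cH:9][c:1](-c2ccc(Cl)cc2)[cH:3]1.[N:4]#[N:6]`. As drawn, from left to right, this step is a Diels-Alder reaction of a triazine or pyridazine with an alkyne in which dinitrogen leaves in the same kinetic step. From the saddle point the path followed at this level leads down to the aromatic ring and dinitrogen and passes the bicyclic adduct's geometry without stopping at a minimum.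

We can now list the changes on the board. Two bonds form, C8-C3 and C9-C1. Two bonds break, C8-N6 and N4-C9, and N4 leaves with N6 as dinitrogen. That leaves us several open questions. Which partner gives electrons to the other? Do the new bonds grow in step, or does one run ahead? Do the old bonds give way with them, or do they wait?

We begin with the electrons and set the frontier orbitals of the two partners side by side. Here the gap from the HOMO of partner B to the LUMO of partner A at B3LYP-D3(BJ)/def2-SVP, 4.1 eV, is smaller than the gap from the HOMO of partner A to the LUMO of partner B at B3LYP-D3(BJ)/def2-SVP, 5.4 eV.

Now to the saddle point, where the optimised structure has 2.08 Å for C8-C3 and 2.16 Å for C9-C1 and 1.41 Å for C8-N6 and 1.38 Å for N4-C9 at the transition state. For comparison, the breaking bonds begin with C8-N6 at 1.35 Å at the reactant end of the path and N4-C9 at 1.33 Å. The new bonds arrive at C8-C3 at 1.41 Å at the product end of the path and C9-C1 at 1.41 Å.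

How far has each bond come? The charges are IAO charges and the bond orders are of Wiberg's kind, in the IAO basis, at B3LYP-D3(BJ)/def2-SVP. For the new bonds, C8-C3 stands at 30% of its change in bond order at the transition state, and C9-C1 stands at 26% of its change in bond order. For the old ones, C8-N6 stands at 15% of its change in bond order, and N4-C9 stands at 15% of its change in bond order.

What about the sequence within each pair? Along the path C8-C3 and C9-C1 change together, and along the path N4-C9 and C8-N6 change together. Across the pairs, along the path C8-C3 changes before C8-N6, and along the path C9-C1 changes before N4-C9.

Where does this point lie between the two ends? On average the four forming and breaking bonds stand at 21% of their change in bond order at the transition state, and the saddle point is early. As for the shape of the whole journey, the path runs in two stages through a single transition state, with no minimum between them.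

Only now do we turn to energies. The setting, unless another is named: electronic energy, ωB97M-V/def2-TZVP//B3LYP-D3(BJ)/def2-SVP, the gas phase, with a barrier measured from the complex of the two partners. The climb comes out as a barrier of 34.7 kcal/mol above the complex of the two partners, in electronic energy at ωB97M-V/def2-TZVP//B3LYP-D3(BJ)/def2-SVP in the gas phase. And where does the step end? It ends with a reaction energy that comes to -91.4 kcal/mol between the minima at the two ends of the path, in electronic energy at ωB97M-V/def2-TZVP//B3LYP-D3(BJ)/def2-SVP in the gas phase.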